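Look at what sits on the reacting atoms as drawn. In `Cn1cc[n:6]c1` the atom N6 is a ring nitrogen with no group on it, and the methyl group sits on the other ring nitrogen of this five-membered ring. Between those two nitrogens lies a single ring carbon. In `C[CH:4](C)[Br:2]` the atom C4 carries two methyl groups, one hydrogen and Br2. Now put the two sides next to each other: `Cn1cc[n:6]c1.C[CH:4](C)[Br:2]>>Cn1cc[n+:6]([CH:4](C)C)c1.[Br-:2]`. The step drawn here, read from left to right, is a Menshutkin-type alkylation of an azine or azole at nitrogen by an alkyl halide. What has to change? N6-C4 forms and C4-Br2 breaks. The ring then carries a positive charge and Br2 leaves as a bromide anion.

How would you size this up from the structures alone? The forecaster reasoned that N6 should be a good nucleophile. It reasoned that the methylated nitrogen should help to share the positive charge, and that this would ease both the barrier and the product energy. The forecaster expected the two methyl groups on C4 to push the barrier up. It thought that bromide should be a reasonably good leaving group. The forecaster argued that the polar continuum would matter a great deal for a step that separates charge. It reasoned that the ions on the right would be strongly stabilised there. The forecaster expected the new group on N6 to temper the energy released. It concluded that the barrier should stand above that of a methyl halide with the same nucleophile, and it expected a reaction energy on the downhill side.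

Now to the numbers. The level is ωB97M-V/def2-TZVP//B3LYP-D3(BJ)/ma-def2-SVP (with p functions on hydrogen) in a conductor-like polarizable continuum model of acetonitrile, the energies are given in electronic energy and a barrier is counted from the separated molecules, unless something else is named; the geometries were optimised in that medium too. How high is the bare saddle point? The calculation gives a barrier of 17.8 kcal/mol above the separated molecules, in electronic energy at ωB97M-V/def2-TZVP//B3LYP-D3(BJ)/ma-def2-SVP (with p functions on hydrogen) in a conductor-like polarizable continuum model of acetonitrile. The blind forecast of 24.0 kcal/mol for the barrier in electronic energy above the separated molecules at ωB97M-V/def2-TZVP//B3LYP-D3(BJ)/ma-def2-SVP (with p functions on hydrogen) in a conductor-like polarizable continuum model of acetonitrile lies 6.2 kcal/mol over the calculated value.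

That value is one of several you can quote for the same saddle point, so go through the kinds of energy in turn. Zero-point energy is the vibrational energy that a molecule keeps even in its lowest state. With that term in place you get a barrier of 17.5 kcal/mol above the separated molecules, in electronic energy with zero-point energy at ωB97M-V/def2-TZVP//B3LYP-D3(BJ)/ma-def2-SVP (with p functions on hydrogen) in a conductor-like polarizable continuum model of acetonitrile. Enthalpy comes next, and here you meet a barrier of 18.1 kcal/mol above the separated molecules, in enthalpy at ωB97M-V/def2-TZVP//B3LYP-D3(BJ)/ma-def2-SVP (with p functions on hydrogen) in a conductor-like polarizable continuum model of acetonitrile. What happens with free energy? You reach a barrier of 26.8 kcal/mol above the separated molecules, in free energy (harmonic, 1 atm) at ωB97M-V/def2-TZVP//B3LYP-D3(BJ)/ma-def2-SVP (with p functions on hydrogen) in a conductor-like polarizable continuum model of acetonitrile. Give the low modes their own treatment and you arrive at a barrier of 28.7 kcal/mol above the separated molecules, in free energy (low modes after Grimme, 1 atm) at ωB97M-V/def2-TZVP//B3LYP-D3(BJ)/ma-def2-SVP (with p functions on hydrogen) in a conductor-like polarizable continuum model of acetonitrile. What about the standard state? Keep that treatment, change the state, and you land on a barrier of 26.8 kcal/mol above the separated molecules, in free energy (low modes after Grimme, 1 M) at ωB97M-V/def2-TZVP//B3LYP-D3(BJ)/ma-def2-SVP (with p functions on hydrogen) in a conductor-like polarizable continuum model of acetonitrile.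

Up to here every barrier has stood on the separated molecules. Where else can the count begin? The two partners can meet in a complex, the minimum at the reactant end of the path. From that complex the calculation reaches a barrier of 21.3 kcal/mol above the complex of the two partners, in electronic energy at ωB97M-V/def2-TZVP//B3LYP-D3(BJ)/ma-def2-SVP (with p functions on hydrogen) in a conductor-like polarizable continuum model of acetonitrile. The same complex is also the zero of a barrier of 20.7 kcal/mol above the complex of the two partners, in free energy (low modes after Grimme, 1 atm) at ωB97M-V/def2-TZVP//B3LYP-D3(BJ)/ma-def2-SVP (with p functions on hydrogen) in a conductor-like polarizable continuum model of acetonitrile.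

Where does the step lead? The path has a reaction energy that comes to -24.6 kcal/mol between the minima at the two ends of the path, in electronic energy at ωB97M-V/def2-TZVP//B3LYP-D3(BJ)/ma-def2-SVP (with p functions on hydrogen) in a conductor-like polarizable continuum model of acetonitrile. The second method has a reaction energy that comes to -28.0 kcal/mol between the minima at the two ends of the path, in electronic energy at B3LYP-D3(BJ)/ma-def2-SVP (with p functions on hydrogen) in a conductor-like polarizable continuum model of acetonitrile. The separate molecules have a reaction energy that comes to -22.4 kcal/mol between the separate, relaxed molecules of the two sides, in electronic energy at ωB97M-V/def2-TZVP//B3LYP-D3(BJ)/ma-def2-SVP (with p functions on hydrogen) in a conductor-like polarizable continuum model of acetonitrile. The blind forecast of -12.0 kcal/mol for the reaction energy in electronic energy between the separate, relaxed molecules of the two sides at ωB97M-V/def2-TZVP//B3LYP-D3(BJ)/ma-def2-SVP (with p functions on hydrogen) in a conductor-like polarizable continuum model of acetonitrile lies 10.4 kcal/mol over the calculated value.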